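Start with what the structures show, and trust nothing else yet. In `N=[C:9]=[O:5]`, C9 is doubly bonded to O5 and to a nitrogen that carries one hydrogen. In `C=[CH:2][NH:7]O`, C2 is doubly bonded to a methylene end and singly bonded to N7, and N7 carries a hydroxy group. In the product `[H]/N=[C:9](/[O:5][CH:2]=C)[NH:7]O`, the vinyl group sits on O5 and the nitrogen with the hydroxy group sits on C9.

What has to change to get there? N7-C9 forms, C2-O5 forms, N7-C2 breaks, and C9-O5 drops to a single bond. All of this belongs to one step, and at the saddle point the reacting atoms form a ring of four atoms.

What must be known before any barrier for this step means anything? The level behind it. The saddle point and the minima on both sides were optimised at B3LYP-D3(BJ)/def2-SVP, and each other level here is a single point on those geometries. Two questions stay open: how high is this saddle point, and how far does the number differ from one level to the next?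

What follows is electronic energy at B3LYP-D3(BJ)/def2-SVP in the gas phase wherever nothing else is named, with each barrier counted from the separated molecules. The number to hold the others against is a barrier of 61.8 kcal/mol in electronic energy above the separated molecules at B3LYP-D3(BJ)/def2-SVP in the gas phase. That is what one level says, and a sceptic asks for another.

Take the level with the same basis set as the geometry's own. Its single point yields a barrier of 65.9 kcal/mol in electronic energy above the separated molecules at B3LYP/def2-SVP//B3LYP-D3(BJ)/def2-SVP in the gas phase. What is the exact shift? Going from B3LYP-D3(BJ)/def2-SVP to B3LYP/def2-SVP//B3LYP-D3(BJ)/def2-SVP, in electronic energy in the gas phase, raises the barrier, counted from the separated molecules, by 4.1 kcal/mol.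

Next, change the functional and the basis set at once. This single point brings a barrier of 64.9 kcal/mol in electronic energy above the separated molecules at M06-2X/def2-TZVP//B3LYP-D3(BJ)/def2-SVP in the gas phase. And the shift this time? Going from B3LYP-D3(BJ)/def2-SVP to M06-2X/def2-TZVP//B3LYP-D3(BJ)/def2-SVP, in electronic energy in the gas phase, raises the barrier, counted from the separated molecules, by 3.1 kcal/mol.

One level remains, with the basis set of the previous one and another functional. Its single point delivers a barrier of 63.0 kcal/mol in electronic energy above the separated molecules at ωB97M-V/def2-TZVP//B3LYP-D3(BJ)/def2-SVP in the gas phase. What separates it from the geometry's own level? Going from B3LYP-D3(BJ)/def2-SVP to ωB97M-V/def2-TZVP//B3LYP-D3(BJ)/def2-SVP, in electronic energy in the gas phase, raises the barrier, counted from the separated molecules, by 1.1 kcal/mol.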